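Look at the two molecules as drawn before you think about any energy. The diene `C/[CH:6]=[CH:8]/[CH:4]=[CH:1]/Cl` carries a chlorine on C1 and a methyl group on C6. The aldehyde `C[CH:5]=[O:9]` carries a methyl group on C5, next to O9. What must happen? C1-C5 forms and C6-O9 forms, and the product `C[C@@H]1O[C@@H](C)C=C[C@H]1Cl` holds a ring of six atoms. In that ring the chlorine and the two methyl groups sit on three ring carbons, two of them flanking the oxygen.

How high would you place the climb from the structures alone? The forecaster reasoned that the aldehyde has nothing beyond its own carbonyl group to make it react readily. It thought that the methyl group and the chlorine on the diene would help little, so that the polarity match should be weak. With both diene ends substituted, the forecaster expected some extra cost on the way to the saddle point. For the reaction energy, the forecaster argued that trading two pi bonds for two sigma bonds should release energy, but that the strong carbonyl bond and the three neighbouring substituents would trim the release.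

Now you need a convention, and what follows is electronic energy at ωB97M-V/def2-TZVP on geometries from B3LYP-D3(BJ)/def2-SVP in the gas phase wherever nothing else is named, with each barrier counted from the separated molecules. For this exo saddle point, with its ring of six reacting atoms, the calculation gives a barrier in electronic energy above the separated molecules at ωB97M-V/def2-TZVP//B3LYP-D3(BJ)/def2-SVP in the gas phase that comes to 24.8 kcal/mol. The blind forecast of 27.0 kcal/mol for the barrier in electronic energy above the separated molecules at ωB97M-V/def2-TZVP//B3LYP-D3(BJ)/def2-SVP in the gas phase came out 2.2 kcal/mol too high. On the other side of the hill you find a reaction energy in electronic energy between the separate, relaxed molecules of the two sides at ωB97M-V/def2-TZVP//B3LYP-D3(BJ)/def2-SVP in the gas phase that comes to -27.9 kcal/mol. As for that quantity, the blind forecast of -17.0 kcal/mol for the reaction energy in electronic energy between the separate, relaxed molecules of the two sides at ωB97M-V/def2-TZVP//B3LYP-D3(BJ)/def2-SVP in the gas phase came out 10.9 kcal/mol too high.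

Is that the only number you may call the barrier? Walk through the kinds of energy. With vibrations at rest counted in, you have a barrier in electronic energy with zero-point energy above the separated molecules at ωB97M-V/def2-TZVP//B3LYP-D3(BJ)/def2-SVP in the gas phase that comes to 27.2 kcal/mol. Next comes a barrier in enthalpy above the separated molecules at ωB97M-V/def2-TZVP//B3LYP-D3(BJ)/def2-SVP in the gas phase that comes to 25.9 kcal/mol. Then the same saddle point shows a barrier in free energy (harmonic, 1 atm) above the separated molecules at ωB97M-V/def2-TZVP//B3LYP-D3(BJ)/def2-SVP in the gas phase that comes to 40.3 kcal/mol. Treating the low modes differently leaves a barrier in free energy (low modes after Grimme, 1 atm) above the separated molecules at ωB97M-V/def2-TZVP//B3LYP-D3(BJ)/def2-SVP in the gas phase that comes to 40.5 kcal/mol. The standard state of a free energy for dissolved species is a fixed reference concentration of each species, in place of the fixed reference pressure used for a gas. With that change you read a barrier in free energy (harmonic, 1 M) above the separated molecules at ωB97M-V/def2-TZVP//B3LYP-D3(BJ)/def2-SVP in the gas phase that comes to 38.4 kcal/mol.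

What do other levels say on the same geometries? Here keeping the structures of the saddle point and of the minima on both sides as B3LYP-D3(BJ)/def2-SVP gave them, the barrier in electronic energy above the separated molecules in the gas phase is 19.4 kcal/mol at B3LYP-D3(BJ)/def2-SVP, 23.1 kcal/mol at M06-2X/6-311+G(d,p), 21.1 kcal/mol at PBE0-D3(BJ)/def2-TZVP, 23.4 kcal/mol at ωB97X-D/def2-SVP and 24.8 kcal/mol at ωB97M-V/def2-TZVP. Last, the surroundings: going from the gas phase to the SMD (solvation model based on density) continuum model of toluene at B3LYP-D3(BJ)/def2-SVP, in electronic energy, raises the barrier, counted from the separated molecules, by 1.3 kcal/mol, and going from the gas phase to the SMD (solvation model based on density) continuum model of acetonitrile at B3LYP-D3(BJ)/def2-SVP, in electronic energy, raises the barrier, counted from the separated molecules, by 1.6 kcal/mol.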